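How high is the barrier of the following step, and how does that number move from one kind of energy to the next? In `O=[N+]([O-])c1cccc(/[CH:7]=[CH:9]/[CH2:2][O:1][C:3](C(Cl)(Cl)Cl)=[NH:6])c1>>O=[N+]([O-])c1cccc([C@@H:7]([NH:6][C:3](C(Cl)(Cl)Cl)=[O:1])[CH:9]=[CH2:2])c1`, C3 carries the trichloromethyl group and sits between O1 and N6, which bears one hydrogen. C2 is a methylene group bonded to O1, C9 links it to C7, and C7 carries a phenyl ring with a nitro group in the meta position. N6-C7 forms and O1-C2 breaks in the same step, while C3-O1 rises to a double bond, N6-C3 drops to a single bond, C2-C9 rises to a double bond and C9-C7 drops to a single bond. In the calculation the reacting atoms form a ring of six atoms at the transition state, in a chair shape.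

As drawn, from left to right, this step is a [3,3]-sigmatropic rearrangement of an allylic imidate to an amide (the Overman type).

The forecaster reasoned that the trichloromethyl group would help the carbon-oxygen bond at O1 loosen and would bring the barrier down. The nitroaryl ring on C7 should slightly disfavour bond formation there. The conjugation of the ring with the alkene would also be partly sacrificed as C7 turned tetrahedral. The forecaster judged these effects against the intrinsic cost of the cyclic shift. For the overall change, the forecaster reasoned that the amide should be much more stable than the imidate. It thought that the lost conjugation and the move to a monosubstituted alkene would trim that gain, and that the step would stay clearly downhill.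

Now the climb itself. Energies are given in electronic energy at ωB97M-V/def2-TZVP//B3LYP-D3(BJ)/def2-SVP in the gas phase, unless something else is named, and a barrier is counted from the reactant at its lowest located minimum. The calculation finds a 35.9 kcal/mol barrier in electronic energy above the reactant at its lowest located minimum at ωB97M-V/def2-TZVP//B3LYP-D3(BJ)/def2-SVP in the gas phase. The blind forecast of 26.0 kcal/mol for the barrier in electronic energy above the reactant at its lowest located minimum at ωB97M-V/def2-TZVP//B3LYP-D3(BJ)/def2-SVP in the gas phase was 9.9 kcal/mol too low.

Zero-point energy comes next, with a 34.4 kcal/mol barrier in electronic energy with zero-point energy above the reactant at its lowest located minimum at ωB97M-V/def2-TZVP//B3LYP-D3(BJ)/def2-SVP in the gas phase. Going from electronic energy to electronic energy with zero-point energy at B3LYP-D3(BJ)/def2-SVP in the gas phase lowers the barrier, counted from the reactant at its lowest located minimum, by 1.5 kcal/mol. Enthalpy gives a 34.0 kcal/mol barrier in enthalpy above the reactant at its lowest located minimum at ωB97M-V/def2-TZVP//B3LYP-D3(BJ)/def2-SVP in the gas phase. Going from electronic energy to enthalpy at B3LYP-D3(BJ)/def2-SVP in the gas phase lowers the barrier, counted from the reactant at its lowest located minimum, by 1.9 kcal/mol.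

The free energy of activation is the difference in free energy between the saddle point and the reactant, at a given temperature and standard state. The harmonic treatment yields a 36.2 kcal/mol barrier in free energy (harmonic, 1 atm) above the reactant at its lowest located minimum at ωB97M-V/def2-TZVP//B3LYP-D3(BJ)/def2-SVP in the gas phase. Going from electronic energy to free energy (harmonic, 1 atm) at B3LYP-D3(BJ)/def2-SVP in the gas phase moves the barrier, counted from the reactant at its lowest located minimum, by 0.3 kcal/mol, which counts as about the same. The treatment of the low modes brings a 35.4 kcal/mol barrier in free energy (low modes after Grimme, 1 atm) above the reactant at its lowest located minimum at ωB97M-V/def2-TZVP//B3LYP-D3(BJ)/def2-SVP in the gas phase. Going from electronic energy to free energy (low modes after Grimme, 1 atm) at B3LYP-D3(BJ)/def2-SVP in the gas phase moves the barrier, counted from the reactant at its lowest located minimum, by 0.5 kcal/mol, which counts as about the same. The standard state is the last choice, and the harmonic entry there is a 36.2 kcal/mol barrier in free energy (harmonic, 1 M) above the reactant at its lowest located minimum at ωB97M-V/def2-TZVP//B3LYP-D3(BJ)/def2-SVP in the gas phase. Its partner with the low modes is a 35.4 kcal/mol barrier in free energy (low modes after Grimme, 1 M) above the reactant at its lowest located minimum at ωB97M-V/def2-TZVP//B3LYP-D3(BJ)/def2-SVP in the gas phase.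

The step leads to the amide. The path closes with a -11.6 kcal/mol reaction energy in electronic energy between the minima at the two ends of the path at ωB97M-V/def2-TZVP//B3LYP-D3(BJ)/def2-SVP in the gas phase. The geometry method has a -12.6 kcal/mol reaction energy in electronic energy between the minima at the two ends of the path at B3LYP-D3(BJ)/def2-SVP in the gas phase. The separate molecules show a -14.3 kcal/mol reaction energy in electronic energy between the separate, relaxed molecules of the two sides at ωB97M-V/def2-TZVP//B3LYP-D3(BJ)/def2-SVP in the gas phase. The blind forecast of -14.0 kcal/mol for the reaction energy in electronic energy between the separate, relaxed molecules of the two sides at ωB97M-V/def2-TZVP//B3LYP-D3(BJ)/def2-SVP in the gas phase was 0.3 kcal/mol too high, which counts as a hit.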